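Three bonds have to be made or broken in `C[C:11]1=[CH:10][CH2:1][C:6](c2ccc(F)cc2)=[CH:2][CH2:4]1>>C[c:11]1[cH:10][cH:1][c:6](-c2ccc(F)cc2)[cH:2][cH:4]1.[H][H]`: H1-H4 forms, while H1-C1 and C4-H4 break. As drawn, from left to right, this step is a loss of dihydrogen from a cyclohexa-1,4-diene to an arene.

The reactant has a ring that carries a methyl group and a fluorophenyl group. The methyl group stands on C11 and the fluorophenyl group on C6. C10-C11 and C2-C6 are the double bonds as drawn. C1 bears H1 and C4 bears H4, and two ring atoms lie between C1 and C4 along either arc of the ring. H1 and H4 are bonded to two separate ring carbons in the reactant, so H1-H4 joins hydrogens that come from C1 and C4. On the right of the arrow H1 and H4 are bonded to each other in dihydrogen, and the ring is that of the arene `C[c:11]1[cH:10][cH:1][c:6](-c2ccc(F)cc2)[cH:2][cH:4]1`, which keeps the methyl group on C11 and the fluorophenyl group on C6. The ring bonds C1-C10, C1-C6, C11-C4 and C4-C2 gain double-bond character. The fluorine stays on its phenyl ring, and that ring and the methyl group are drawn alike on both sides. No other atom is gained or lost in the step.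

Throughout, energies are given in electronic energy at B3LYP-D3(BJ)/def2-SVP in the gas phase, unless something else is named, and a barrier is counted from the minimum at the reactant end of the path. Likewise, charges are IAO charges and bond orders are Wiberg bond orders in the IAO basis.

The atoms to watch on the climb are H1, H4, C1 and C4. In the calculation, at 25% of the stretch of the path in which the bonds change the electronic energy at B3LYP-D3(BJ)/def2-SVP in the gas phase is 43.6 kcal/mol above the minimum at the reactant end of the path, with H1-H4 at 1.18 Å (bond order 0.25), H1-C1 at 1.40 Å (0.63), C4-H4 at 1.40 Å (0.62).

How high is the summit of this path? The calculation arrives at a barrier in electronic energy above the minimum at the reactant end of the path at B3LYP-D3(BJ)/def2-SVP in the gas phase that comes to 46.5 kcal/mol. Beside it stands a barrier in electronic energy above the minimum at the reactant end of the path at ωB97M-V/def2-TZVP//B3LYP-D3(BJ)/def2-SVP in the gas phase that comes to 50.1 kcal/mol.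

Where does the transition state lie? The transition state comes at 35% of the stretch of the path in which the bonds change, and judged by how far the bond changes have come, the transition state is central.

Do H1-C1 and C4-H4 change one after the other or side by side? Along the path C4-H4 and H1-C1 change together. Bond by bond, C4-H4 is half changed at 35% of the stretch of the path in which the bonds change, and H1-C1 is half changed at 35% of that stretch. Of the path as a whole, along the path the bonds change in one stage.

Beyond the transition state the bond to look at is H1-H4. On the computed path, at 73% of the stretch of the path in which the bonds change the electronic energy at B3LYP-D3(BJ)/def2-SVP in the gas phase is 32.2 kcal/mol above the minimum at the reactant end of the path, with H1-H4 at 0.78 Å (bond order 0.86), H1-C1 at 1.90 Å (0.10), C4-H4 at 1.91 Å (0.10).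

The point at 73% of that stretch is not the path's end: its energy stands 33.9 kcal/mol above the minimum at the product end of the path. The step comes with a -1.7 kcal/mol reaction energy in electronic energy between the minima at the two ends of the path at B3LYP-D3(BJ)/def2-SVP in the gas phase.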